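`CC[C:4](=[O:2])/[C:5](OC(F)(F)F)=[C:3](/C)[O:7][C:9](C)=O`

O2-C9 has to form and O7-C9 has to break, and that carries an acetyl group, led by its carbonyl carbon C9, from the oxygen O7 across to the oxygen O2. The starting material is `CC[C:4](=[O:2])/[C:5](OC(F)(F)F)=[C:3](/C)[O:7][C:9](C)=O`. It is an open-chain compound, and the stretch that matters is three carbons in a row: C4, C5 and C3. C4 is a ketone carbon. It carries the carbonyl oxygen O2 and an ethyl group, and it is joined to C5 by a single bond. C5 is the middle carbon. It bears a trifluoromethoxy group, attached through that group's oxygen, and it has a double bond to C3. C3 carries a methyl group and the oxygen O7. O7 is the ester oxygen, the link between C3 and C9, and C9 has its own carbonyl oxygen and its own methyl group. So one end of the three-carbon stretch is a plain ketone and the other end is a carbon with an acetylated oxygen on it.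

In the same step the bonds of the chain are rewritten: C4-C5 rises to a double bond, C3-O7 rises to a double bond, O2-C4 drops to a single bond and C5-C3 drops to a single bond. The product is `CC/[C:4]([O:2][C:9](C)=O)=[C:5](\OC(F)(F)F)[C:3](C)=[O:7]`, an isomer of the starting material, with every atom still present. C4 still holds the ethyl group, and now it also holds O2 as an ester oxygen, with the acetyl group on it. C5 still bears the trifluoromethoxy group. C3 still holds its methyl group, and it is now a ketone carbon with O7 as the carbonyl oxygen. The two ends of the chain have swapped roles: the ethyl end carries the acetylated oxygen and the methyl end is the ketone.

35 reactions that we have computed ourselves make up a card of this reaction's class: each, as drawn, a 1,5-shift of an acyl group between the two oxygens of an enol ester of a 1,3-dicarbonyl compound, each with a path that joins its two ends; all of them start from an enol formate, acetate or other ester formed at the acetyl group of a 1,3-diketone, or an enol acetate formed at the formyl group of a 3-oxoaldehyde, and have 14 to 23 non-hydrogen atoms in all; this reaction, of which the same holds, is not among them. A barrier counts from the minimum at the reactant end of the path; all energies are electronic, at ωB97M-V/def2-TZVP//B3LYP-D3(BJ)/def2-SVP in the gas phase. The card's barriers have a median of 14.5 kcal/mol, which is the card's estimate for this reaction; eight of ten lie between 12.4 kcal/mol and 16.6 kcal/mol. How far such an estimate carries, the members show: left out in turn and given the median of the others, they are missed by 1.1 kcal/mol on the mean; for 77% of them the estimate lies within two kcal/mol. This reaction's barrier from the calculation itself is 14.9 kcal/mol. Against the card's middle eight tenths this barrier lies inside the span. The estimate came out 0.4 kcal/mol too low, a miss smaller than the card's mean error of 1.1 kcal/mol. At the saddle point, O2-C9 measures 1.67 Å to 1.78 Å in eight of ten of the card's reactions; the estimate, their median, is 1.75 Å, the calculated length 1.76 Å, 0.01 Å apart; O7-C9 measures 1.68 Å to 1.80 Å in eight of ten of the card's reactions; the estimate, their median, is 1.76 Å, the calculated length 1.77 Å, 0.01 Å apart. As judged by how far its bonds have changed, the saddle point is central.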